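Nothing is taken on trust here; each claim waits for its number. Begin at the reactant end, where every bond is still as drawn. One partner is propene, `C=[CH:4]C`: C4 is the inner carbon of the double bond, it carries a methyl group and the hydrogen H4. The other partner is `[NH+]#[C:2][NH:6][O-:9]`: C2 is triply bonded to a protonated nitrogen and singly bonded to N6, and N6 carries the negatively charged oxygen O9. The product is `[H]/N=[CH:2]/[NH:6][O:9][C:4](=C)C`.

What has to happen can be read from these drawings. C2-H4 forms and C4-O9 forms, while C4-H4 breaks. The hydrogen moves from C4 to C2, and the oxygen takes its place on C4; the double bond of propene stays in the product. The reacting atoms C2, N6, O9, C4 and H4 make up a ring of five atoms at the transition state.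

That leaves the open questions. Where on the path does the transition state lie? How high is it? Do the three bonds change in one go or in separate stages? How far has each bond come at the top?

Two conventions are needed to make any answer readable. For the bonds, the bond orders are of Wiberg's kind, in the IAO basis. For the energies, barriers are counted from the complex of the two partners; unless something else is named they are given in electronic energy, in the gas phase, at B3LYP-D3(BJ)/def2-SVP.

Now the path itself. The thing to check at a point on the climb is where H4 stands between its two carbons, and how close O9 is to C4. In the calculation, 25% into the stretch of the path in which the bonds change, the electronic energy at B3LYP-D3(BJ)/def2-SVP in the gas phase stands at 21.7 kcal/mol above the complex of the two partners; C2-H4 is 1.74 Å long (bond order 0.12), C4-O9 is 2.21 Å long (0.14), C4-H4 is 1.12 Å long (0.82).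

The next thing to know is where the top comes. By the computed path, the transition state comes at 48% of the stretch of the path in which the bonds change. A sceptic then asks how that position compares with the progress of the bonds themselves: judged by how far the bond changes have come, the transition state is early. And how do the three bonds stand relative to each other there? C2-H4, C4-O9 and C4-H4 are about equally far along at the transition state.

How high is that top? The path's own level yields a barrier of 28.2 kcal/mol in electronic energy above the complex of the two partners at B3LYP-D3(BJ)/def2-SVP in the gas phase. One functional alone is thin evidence, and a second energy on the same geometry yields a barrier of 33.4 kcal/mol in electronic energy above the complex of the two partners at ωB97M-V/def2-TZVP//B3LYP-D3(BJ)/def2-SVP in the gas phase.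

Is there any pause on the way, any division of the bond changes into parts? Along the path the bonds change in one stage. The midpoints of the individual bonds can be inspected one by one: C2-H4 reaches half of its change at 51% of the stretch of the path in which the bonds change; C4-H4 reaches half of its change at 51% of that stretch; C4-O9 reaches half of its change at 54% of that stretch.

What remains is the product end, where the question is whether H4 has settled on C2 and O9 on C4, and where the energy stands: 95% into the stretch of the path in which the bonds change, the electronic energy at B3LYP-D3(BJ)/def2-SVP in the gas phase stands at 13.1 kcal/mol below the complex of the two partners; C2-H4 is 1.10 Å long (bond order 0.88), C4-O9 is 1.57 Å long (0.89), C4-H4 is 1.95 Å long (0.04).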